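`Br[c:2]1o[cH:3][cH:6][cH:1]1.COC(=O)[CH:5]=[CH2:7]`

On seeing the two structures, the forecaster thought of a ring-forming addition that would make both new carbon-carbon bonds at once. The four ring carbons of the bromine-bearing five-membered ring would serve as the diene, and the acrylate double bond would serve as the two-carbon partner. The forecaster reasoned that the ring would be a reluctant diene, since it would have to give up the stabilisation of its cyclic conjugation. It reasoned further that bringing two molecules into one ordered arrangement should add an entropic cost. The ester group was expected to help by bringing down the empty orbital of the alkene, while the bromine was thought to give only weak donation at the carbon that must bond. From these considerations the forecaster inferred its value for the barrier.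

On the geometry, the forecaster argued that the two new bonds should be unequal. The terminal carbon of the acrylate was expected to carry the larger share of the accepting orbital, so its bond to the bromine-bearing carbon should be the tighter contact. The ester-bearing carbon was thought to be the weaker electrophile, so its bond should stay more open. The forecaster assumed that the addition would release only some energy, and it reasoned that a saddle point between the two ends, a central one, should follow.

As drawn, C2-C7 forms and C3-C5 forms, which closes the oxygen-bridged bicyclic product `COC(=O)[C@@H:5]1[CH2:7][C@@:2]2(Br)[CH:1]=[CH:6][C@@H:3]1O2`. For the naming used below, partner A is `Br[c:2]1[cH:1][cH:6][cH:3]o1`, which bears C1, C2, C3 and C6, and partner B is `[CH2:7]=[CH:5]C(=O)OC`, which bears C5 and C7. In the exo arrangement, with the ester carbonyl s-cis to the C5-C7 double bond, the reacting atoms form a ring of six atoms, and the path has a single stage.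

The geometry of the saddle point comes first. The optimised structure has C2-C7 at 2.00 Å at the transition state; the forecast of 2.12 Å for C2-C7 came out 0.12 Å too long, which counts as a hit. The second contact is found with C3-C5 at 2.28 Å, and here the forecast of 2.45 Å for C3-C5 came out 0.17 Å too long.

How far the bonding has come needs a convention: charges are IAO charges and bond orders are Wiberg bond orders in the IAO basis, at B3LYP-D3(BJ)/def2-SVP. On that footing, C2-C7 has made 52% of its change in bond order at the transition state, and C3-C5 has made 36% of its change in bond order. On average the two forming bonds stand at 44% of their change in bond order. Regarding the place of the saddle point along the path, the blind forecast that the transition state would be central holds: the transition state is central.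

The energies need their convention too: unless something else is named, an energy here is a free energy (harmonic, 1 atm) at ωB97M-V/def2-TZVP on geometries from B3LYP-D3(BJ)/def2-SVP in the gas phase, and a barrier is counted from the separated molecules. A decomposition is available in electronic energy, where the 22.1 kcal/mol of electronic energy to distort partner A, the 11.2 kcal/mol of electronic energy to distort partner B and the electronic interaction energy of -18.1 kcal/mol between them add up to the barrier of 15.2 kcal/mol in electronic energy above the separated molecules at B3LYP-D3(BJ)/def2-SVP in the gas phase. The two sides of the reaction are separated by a -0.2 kcal/mol reaction energy in free energy (harmonic, 1 atm) between the separate, relaxed molecules of the two sides at ωB97M-V/def2-TZVP//B3LYP-D3(BJ)/def2-SVP in the gas phase. The choice of functional matters for the height: keeping the structures of the saddle point and of the minima on both sides as B3LYP-D3(BJ)/def2-SVP gave them, the barrier in free energy (harmonic, 1 atm) above the separated molecules in the gas phase is 29.6 kcal/mol at B3LYP-D3(BJ)/def2-SVP, 37.4 kcal/mol at B3LYP/6-31G(d), 28.7 kcal/mol at B3LYP-D3(BJ)/6-31G(d), 35.7 kcal/mol at ωB97X-D/def2-TZVP and 33.0 kcal/mol at ωB97M-V/def2-TZVP. The blind forecast of 33.0 kcal/mol for the barrier in free energy (harmonic, 1 atm) above the separated molecules at ωB97M-V/def2-TZVP//B3LYP-D3(BJ)/def2-SVP in the gas phase came out exactly right, which counts as a hit.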